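`N#Cc1cccc([C:8]2=[CH:6][CH2:2][C:7](=[O:1])[CH2:9]2)c1`

C2-C7 and C9-C7 are the bonds to look at in `N#Cc1cccc([C:8]2=[CH:6][CH2:2][C:7](=[O:1])[CH2:9]2)c1>>N#Cc1cccc([C:8]([CH:6]=[CH2:2])=[CH2:9])c1.[C-:7]#[O+:1]`. The step drawn here, read from left to right, is a cheletropic loss of carbon monoxide from a cyclic ketone to a diene.

The starting molecule, `N#Cc1cccc([C:8]2=[CH:6][CH2:2][C:7](=[O:1])[CH2:9]2)c1`, holds a five-membered ring of carbons, running C7, C2, C6, C8, C9 around the ring. C7 is the carbonyl carbon, double-bonded to O1, and it is tied into the ring through two methylene carbons, C2 on one side and C9 on the other. Each of these two carbons bears two hydrogens and nothing else beyond its ring neighbours. The one carbon-carbon double bond of the ring lies between C6 and C8. C2 separates C7 from C6, and C9 separates C7 from C8, so the carbonyl group and this double bond are not conjugated. C6 bears one hydrogen. C8 bears no hydrogen; it holds a benzene ring, and that ring carries a cyano group meta to the point where C8 is attached.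

Two bonds break, and they are the two ring bonds at C7: C2-C7 breaks, and C9-C7 breaks. C7 and O1 then have no other atom attached to them, and C7-O1 rises to a triple bond. Three further bonds change among the four remaining ring carbons. C2-C6 rises to a double bond. C8-C9 rises to a double bond. C6-C8 drops to a single bond. No bond forms between atoms that were apart in the reactant, and every hydrogen stays on its carbon.

What is new in the diene `[CH2:2]=[CH:6][C:8](=[CH2:9])c1cccc(C#N)c1` is an open chain of C2, C6, C8 and C9 in place of the ring, with terminal methylene groups at C2 and C9 and the benzene ring on C8. The second product, `[C-:7]#[O+:1]`, is carbon monoxide, with a formal negative charge on C7 and a formal positive charge on O1.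

In this class one molecule passes through the saddle point; level, geometries and harmonic frequencies: B3LYP-D3(BJ)/def2-SVP; an ideal gas, 298.15 K, 1 atm; barriers count from the reactant at its lowest located minimum. Added here are the changes in zero-point energy and thermal enthalpy and the entropy term, which is minus the temperature times the change in entropy. 54.4 kcal/mol in electronic energy, 51.7 kcal/mol in free energy: a correction of -2.7 kcal/mol. One molecule keeps its translation and nearly all its rotation: the entropy term alone comes to -0.6 kcal/mol. In the 383 reactions counted for this class the median correction is -3.0 kcal/mol, four in five from -3.6 kcal/mol to -2.4 kcal/mol; here it lies inside that range. Among these reactions a correction of -3.0 kcal/mol brought the electronic barrier to the one in free energy, within a margin of 0.6 kcal/mol, in at least four cases in five. Here: 54.4 kcal/mol less 3.0 kcal/mol leaves 51.4 kcal/mol, against 51.7 kcal/mol computed: 0.3 kcal/mol apart, inside the margin.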